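As drawn in `N#CC[C:7]1=[CH:6][CH2:2][N:9]=[N:4][C@H:3]1c1ccccc1>>N#CC/[C:7]([CH:6]=[CH2:2])=[CH:3]\c1ccccc1.[N:9]#[N:4]`, C3 carries a phenyl group and one hydrogen and is the stereogenic centre of the reactant, while its ring neighbour C7 carries a cyanomethyl group, in which a methylene links the cyano group to the ring. C2 is an unsubstituted ring methylene, and C6, next to it, bears one hydrogen. The reactant is one ring of six atoms, four carbons and two nitrogens, holding one carbon-carbon double bond and one nitrogen-nitrogen double bond, with a saturated carbon between the two on each side. Neither nitrogen bears a hydrogen or a substituent. In the reaction, two bonds break, C2-N9 and C3-N4, and the ring opens at both points, releasing N4 and N9 as dinitrogen, in which N4-N9 rises to a triple bond. In the carbon chain, C2-C6 rises to a double bond, C7-C3 rises to a double bond, and C6-C7 drops to a single bond. The organic product is an open chain in which C2 is a terminal alkene carbon and C3 is an alkene carbon bearing one hydrogen beside its phenyl group.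

A card (the numbers of one class's reactions, counted together) of this reaction's class rests on 42 reactions that we have computed ourselves; each is, as drawn, a retro-Diels-Alder loss of dinitrogen from a 3,6-dihydropyridazine to a diene; all of them start from a 3,6-dihydropyridazine with groups beside nitrogen and on the double bond; of each the card counts the path that forms the new stereogenic double bond in the (E) form. Measured from the minimum at the reactant end of the path, every barrier here is an electronic energy at ωB97M-V/def2-TZVP//B3LYP-D3(BJ)/def2-SVP in the gas phase. Half of the card's barriers lie under 12.5 kcal/mol, half over it; the middle eight tenths reach from 9.9 kcal/mol to 16.7 kcal/mol. Estimating each member by the median of all the others gives a mean absolute error of 2.3 kcal/mol, and 45% of the members come out within two kcal/mol. The estimate for this reaction is 12.6 kcal/mol: the median of the members beside it. 10.6 kcal/mol is the barrier from this reaction's own calculation. Among the card's barriers this one lies inside the span that holds eight of ten. At 2.0 kcal/mol too high, the estimate's miss is about as large as the card's mean error of 2.3 kcal/mol. The card tells the two breaking bonds by their length: in each of its reactions the shorter one and the longer one; at the saddle point, the shorter breaking bond (C2-N9 here) spans 1.66 Å to 1.85 Å over the card's middle eight tenths, is estimated at 1.77 Å and calculated at 1.73 Å; the longer breaking bond (C3-N4 here) spans 1.85 Å to 1.96 Å over the card's middle eight tenths, is estimated at 1.89 Å and calculated at 1.89 Å.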